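`Clc1ccc([N:3]=[N+:7]=[N-:6])cc1.COC(=O)C[C:8]#[CH:4]`

What sits on the reacting atoms? In the azide, N3 carries a benzene ring with a chlorine atom at the position opposite, and N7 and N6 continue the chain to the free end. In the alkyne, C4 carries only a hydrogen, while C8 carries a methylene group that leads on to the ester group. The step as drawn is `Clc1ccc([N:3]=[N+:7]=[N-:6])cc1.COC(=O)C[C:8]#[CH:4]>>COC(=O)C[c:8]1[n:6][n:7][n:3](-c2ccc(Cl)cc2)[cH:4]1`.

As drawn, from left to right, this step is a 1,3-dipolar cycloaddition of an azide to an alkyne.

Which bonds must form? N3-C4 closes between the nitrogen that bears the ring and the carbon that bears the hydrogen. N6-C8 closes between the free end of the azide and the carbon that bears the methylene group. The product carries a ring of five atoms, three of them nitrogen.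

How high should the climb be? The forecaster reasoned that the ester group stood one carbon away from the triple bond and could not conjugate with it. The forecaster judged the alkyne to be essentially unactivated. The forecaster thought the chlorine on the ring would help the azide only mildly. Additions of this sort were expected to be slow. The forecaster reasoned that the strong new carbon-nitrogen bonds and the ring of the product would make the reaction strongly exothermic.

Now the energies. The setting, unless another is named: electronic energy, ωB97M-V/def2-TZVP//B3LYP-D3(BJ)/def2-SVP, the gas phase, with a barrier measured from the separated molecules. The calculation finds a barrier that comes to 19.9 kcal/mol in electronic energy above the separated molecules at ωB97M-V/def2-TZVP//B3LYP-D3(BJ)/def2-SVP in the gas phase. On the height of this climb, the blind forecast of 25.0 kcal/mol for the barrier in electronic energy above the separated molecules at ωB97M-V/def2-TZVP//B3LYP-D3(BJ)/def2-SVP in the gas phase turned out 5.1 kcal/mol too high.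

From where is the climb counted? A second zero gives a barrier that comes to 23.4 kcal/mol in electronic energy above the complex of the two partners at ωB97M-V/def2-TZVP//B3LYP-D3(BJ)/def2-SVP in the gas phase.

How far apart do the two zeros lie? Counted from the complex of the two partners the barrier in electronic energy at B3LYP-D3(BJ)/def2-SVP in the gas phase is 5.0 kcal/mol higher than counted from the separated molecules. Keep basis-set superposition in mind: with a double-zeta basis, partners that sit close use each other's basis functions, so the complex and the saddle point both come out a few kcal/mol too low relative to the separated molecules.

What do other levels give on the same structures? Keeping the structures of the saddle point and of the minima on both sides as B3LYP-D3(BJ)/def2-SVP gave them, the barrier in electronic energy above the separated molecules in the gas phase is 14.2 kcal/mol at B3LYP-D3(BJ)/def2-SVP, 12.7 kcal/mol at B3LYP-D3(BJ)/6-31G(d), 17.4 kcal/mol at B3LYP-D3(BJ)/def2-TZVP, 18.5 kcal/mol at ωB97X-D/def2-SVP and 19.9 kcal/mol at ωB97M-V/def2-TZVP. Taken one at a time, going from B3LYP-D3(BJ)/def2-SVP to B3LYP-D3(BJ)/6-31G(d)//B3LYP-D3(BJ)/def2-SVP, in electronic energy in the gas phase, lowers the barrier, counted from the separated molecules, by 1.5 kcal/mol. Next, going from B3LYP-D3(BJ)/def2-SVP to B3LYP-D3(BJ)/def2-TZVP//B3LYP-D3(BJ)/def2-SVP, in electronic energy in the gas phase, raises the barrier, counted from the separated molecules, by 3.2 kcal/mol. A change of functional completes the set: going from B3LYP-D3(BJ)/def2-SVP to ωB97X-D/def2-SVP//B3LYP-D3(BJ)/def2-SVP, in electronic energy in the gas phase, raises the barrier, counted from the separated molecules, by 4.3 kcal/mol.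

Solvent shifts come last. The barrier, counted from the separated molecules, rises by 2.4 kcal/mol on the way from the gas phase into a conductor-like polarizable continuum model of acetonitrile, at B3LYP-D3(BJ)/def2-SVP, in electronic energy. Next, the barrier, counted from the separated molecules, rises by 1.2 kcal/mol on the way from the gas phase into the SMD (solvation model based on density) continuum model of acetonitrile, at B3LYP-D3(BJ)/def2-SVP, in electronic energy. Then the barrier, counted from the separated molecules, rises by 1.3 kcal/mol on the way from the gas phase into a conductor-like polarizable continuum model of toluene, at B3LYP-D3(BJ)/def2-SVP, in electronic energy. Finally, the barrier, counted from the separated molecules, moves by 0.0 kcal/mol on the way from the gas phase into the SMD (solvation model based on density) continuum model of toluene, at B3LYP-D3(BJ)/def2-SVP, in electronic energy: the two values count as about the same.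

Where does the step lead? The step has a reaction energy of -74.8 kcal/mol in electronic energy between the separate, relaxed molecules of the two sides at ωB97M-V/def2-TZVP//B3LYP-D3(BJ)/def2-SVP in the gas phase. The blind forecast of -62.0 kcal/mol for the reaction energy in electronic energy between the separate, relaxed molecules of the two sides at ωB97M-V/def2-TZVP//B3LYP-D3(BJ)/def2-SVP in the gas phase turned out 12.8 kcal/mol too high. The path has a reaction energy of -69.4 kcal/mol in electronic energy between the minima at the two ends of the path at ωB97M-V/def2-TZVP//B3LYP-D3(BJ)/def2-SVP in the gas phase. The same path has a reaction energy of -67.6 kcal/mol in electronic energy between the minima at the two ends of the path at B3LYP-D3(BJ)/def2-SVP in the gas phase.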